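`N[c:5]1[cH:1][cH:9][nH][cH:6]1`

Which bonds have to be made and broken among C5, C1, C9 and C6 in `N[c:5]1[cH:1][cH:9][nH][cH:6]1>>N[C:5]1=[CH:1][CH:9]2N[CH:6]12`? A carbon-carbon bond forms, an aromatic carbon-carbon bond becomes a double bond, two aromatic carbon-carbon bonds become single bonds and two aromatic carbon-nitrogen bonds become single bonds: this step and the other members of its class, steps that start from one molecule, taken from two public data sets and computed anew, share this pattern of bonds. In the steps of one class the same bonds change and the same ones share an atom; the members have at most 9 non-hydrogen atoms.

What is the starting molecule? It is an aminopyrrole: a five-membered aromatic ring of four carbons and one nitrogen, and that nitrogen carries a hydrogen. The ring runs from the nitrogen through C6, C5, C1 and C9 back to the nitrogen.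

What sits at the labelled atoms? C5 bears the amino group. C1, C9 and C6 each bear one hydrogen. C6 and C9 are the two ring carbons bonded to the nitrogen, and the reactant has no direct bond between them.

Which bond is new? C6-C9 forms, and it joins the two carbons that flank the nitrogen. No bond breaks.

What happens to the other ring bonds on the list? C5-C1 rises to a double bond. C5-C6 drops to a single bond. C9-C1 drops to a single bond.

What does the product hold? A four-membered carbon ring of C5, C1, C9 and C6 shares the new C6-C9 bond with a three-membered ring of C6, C9 and the nitrogen. C5 and C1 are the two carbons of the double bond, with the amino group on C5 and a hydrogen on C1. C6 and C9 are now saturated ring-fusion carbons, each with one hydrogen.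

One level throughout, B3LYP-D3(BJ)/def2-SVP, geometries and harmonic frequencies included; 298.15 K, an ideal gas at 1 atm; in this class one molecule passes through the saddle point; each barrier is taken from the minimum at the reactant end of the path. Three terms lead from the electronic barrier to the free energy of activation: zero-point energy, thermal enthalpy, and minus the temperature times the entropy, each as a change. This step's barrier is 99.8 kcal/mol in electronic energy and 97.2 kcal/mol in free energy: a correction of -2.6 kcal/mol. The class is counted over 58 steps: their median correction is -1.8 kcal/mol, and four in five of them fall between -2.8 kcal/mol and -0.9 kcal/mol; the step told here lies inside that range. The rule to carry over: electronic barrier less 1.8 kcal/mol gives the barrier in free energy, within 1.0 kcal/mol for at least four in five counted steps. Applied here the rule yields 98.0 kcal/mol, the calculation 97.2 kcal/mol; that leaves 0.8 kcal/mol, which is inside the margin.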